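Which bonds have to be made and broken in `C[Si](C)(C)O[CH2:2][C:8][Cl:9]>>C[Si](C)(C)O/[CH:2]=[CH:8]\[Cl:9]`? H2-C8 forms and H2-C2 breaks.

As drawn, from left to right, this step is a 1,2-shift of hydrogen in a singlet carbene.

What is the molecule on the left? It is `C[Si](C)(C)O[CH2:2][C:8][Cl:9]`, a carbene whose divalent carbon C8 carries the chlorine Cl9 and one further bond, to C2. C2 is a methylene carbon: it bears two hydrogens, H2 among them, and the oxygen that links it to a trimethylsilyl group.

What is the molecule on the right? It is `C[Si](C)(C)O/[CH:2]=[CH:8]\[Cl:9]`, an alkene in which C2-C8 rises to a double bond. C2 bears one hydrogen and the oxygen; C8 bears the former H2 and Cl9. The oxygen and Cl9 are drawn cis across the double bond.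

All energies are electronic energies in the gas phase; a reaction energy is the difference between the reactant and the product, each at its lowest located minimum; the two levels differ in how the energy is computed, not in the structures: the geometries are those of B3LYP-D3(BJ)/def2-SVP.

This step's reaction energy is -63.9 kcal/mol at B3LYP-D3(BJ)/def2-SVP and -61.1 kcal/mol at B3LYP-D3(BJ)/def2-TZVP; that is a shift of +2.8 kcal/mol.

Among the 117 steps counted for this class, the median shift is +1.5 kcal/mol and eight of ten fall between +0.7 kcal/mol and +2.2 kcal/mol; among those counted, this step lies over that span.

As to a further step of the class, the estimate of the reaction energy at B3LYP-D3(BJ)/def2-TZVP is the value at B3LYP-D3(BJ)/def2-SVP plus 1.5 kcal/mol, with a margin of 0.8 kcal/mol, that span's farthest reach from its median; the margin tells how well the one level can stand in for the other in this class, not how accurate either is.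

On this step: -63.9 kcal/mol plus 1.5 kcal/mol gives -62.4 kcal/mol, where B3LYP-D3(BJ)/def2-TZVP gives -61.1 kcal/mol; the difference, 1.3 kcal/mol, is outside the margin.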